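A forecaster handed this step sees structures and no results: the atoms, the bonds that change, the level and the medium, and nothing of the energies, lengths or bond orders of the calculation. The step as drawn is `CC(=O)OC[n:4]1[n:3][n:6][c:1](-c2ccccc2)[n:9]1>>CC(=O)OC[N-:4][N+:9]#[C:1]c1ccccc1.[N:3]#[N:6]`. As drawn, from left to right, this step is a loss of dinitrogen from a 2,5-disubstituted tetrazole to a nitrile imine. The drawn reactant has a five-membered ring of one carbon and four nitrogens. The ring runs from N4 to N3, on to N6, C1 and N9, and back to N4. C1 carries a phenyl group, and N4 carries the acetoxymethyl group through its methylene end. Two ring bonds break, C1-N6 and N4-N3. N3 and N6 leave as dinitrogen, while N4, N9 and C1 remain as a chain of three atoms, drawn with a formal negative charge on N4 and a formal positive charge on N9.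

From these structures the forecaster reasoned that a tetrazole of this type should be thermally robust. It expected the phenyl group on C1 to lower the barrier somewhat by delocalizing positive charge, and it expected the acetoxymethyl group to act mostly as a spectator. The forecaster judged that the products should lie uphill apart from the payoff of free dinitrogen, so the transition state should resemble the products. It expected C1-N6 and N4-N3 to be stretched well beyond their ring lengths at that point. The forecaster concluded that the transition state should be late. The forecaster guessed one value for the barrier and one length for each breaking bond.

Turning to the calculation, what follows is enthalpy at B3LYP-D3(BJ)/def2-TZVP on geometries from B3LYP-D3(BJ)/def2-SVP in the gas phase wherever nothing else is named, with each barrier counted from the reactant at its lowest located minimum. The energy balance of the whole step is the natural place to start. The loss of dinitrogen carries a reaction energy in enthalpy between the separate, relaxed molecules of the two sides at B3LYP-D3(BJ)/def2-TZVP//B3LYP-D3(BJ)/def2-SVP in the gas phase that comes to 10.8 kcal/mol. Continuum solvent is the next question. Going from the gas phase to the SMD (solvation model based on density) continuum model of toluene at B3LYP-D3(BJ)/def2-SVP, in electronic energy, raises the barrier, counted from the reactant at its lowest located minimum, by 2.1 kcal/mol. Going from the gas phase to the SMD (solvation model based on density) continuum model of acetonitrile at B3LYP-D3(BJ)/def2-SVP, in electronic energy, raises the barrier, counted from the reactant at its lowest located minimum, by 3.4 kcal/mol. How high is the climb itself? With the saddle point and the minima on both sides kept as optimised at B3LYP-D3(BJ)/def2-SVP, the barrier in enthalpy above the reactant at its lowest located minimum in the gas phase comes to 36.5 kcal/mol at B3LYP-D3(BJ)/def2-SVP, 41.7 kcal/mol at M06-2X/6-311+G(d,p), 43.9 kcal/mol at M06-2X/6-31G(d), 43.2 kcal/mol at ωB97X-D/6-311+G(d,p) and 32.5 kcal/mol at B3LYP-D3(BJ)/def2-TZVP. The blind forecast of 40.0 kcal/mol for the barrier in enthalpy above the reactant at its lowest located minimum at B3LYP-D3(BJ)/def2-TZVP//B3LYP-D3(BJ)/def2-SVP in the gas phase was 7.5 kcal/mol too high.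

The geometry along the path comes next. The path runs in one stage. Take the carbon-nitrogen bond that breaks. The optimised structures have C1-N6 measuring 1.37 Å at the reactant end of the path and then C1-N6 measuring 1.82 Å at the transition state. The forecast of 2.10 Å for C1-N6 was 0.28 Å too long. The nitrogen-nitrogen bond that breaks is the other one to follow. Here the path opens with N4-N3 measuring 1.33 Å at the reactant end of the path and then reaches N4-N3 measuring 2.13 Å at the transition state. The forecast of 2.00 Å for N4-N3 was 0.13 Å too short, which counts as a hit.

Lengths leave open how the electrons have moved. The charges are IAO charges and the bond orders are of Wiberg's kind, in the IAO basis, at B3LYP-D3(BJ)/def2-SVP. Among the breaking bonds, the bond order of C1-N6 at the transition state, 0.51, is larger than that of N4-N3, 0.35. C1-N9 stays in the nitrile imine and N3-N6 stays in dinitrogen. For these bonds the calculation has a bond order of 1.90 for C1-N9 at the transition state and a bond order of 2.51 for N3-N6. The nitrogen that keeps the side chain starts as N4 with a charge of 0.13 e at the reactant end of the path and reaches N4 with a charge of -0.20 e at the transition state. In the departing pair, the path starts with N6 with a charge of -0.21 e at the reactant end of the path and reaches N6 with a charge of -0.07 e at the transition state.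

How far has each breaking bond come at the saddle point? C1-N6 stands at 61% of its change in bond order, and N4-N3 stands at 73% of its change in bond order. The two breaking bonds have made 67% of their change in bond order on average. The blind forecast that the transition state would be late holds: the transition state is late.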